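The question is which bonds change in `C[C:6]1=[CH:5][S:7][C@H:1]1c1ccco1>>C/[C:6]([CH:5]=[S:7])=[CH:1]\c1ccco1`, and what the calculation makes of the two sides of this step. On the reactant side, `C[C:6]1=[CH:5][S:7][C@H:1]1c1ccco1`, C1 carries one hydrogen and a furan ring, attached through the furan carbon next to the oxygen, and C1 is a stereocentre as drawn. C6 carries a methyl group, and C5 carries one hydrogen. The sulfur-containing ring of this molecule has four members. On the product side stands `C/[C:6]([CH:5]=[S:7])=[CH:1]\c1ccco1`, an open-chain thioaldehyde. As drawn, from left to right, this step is a four-electron ring opening of a 2H-thiete. One bond breaks: S7-C1, which joins the sulfur to the carbon bearing the furan ring. The drawing joins no new pair of atoms. S7 has two ring neighbours in the reactant and C5 alone in the product. S7-C5 rises to a double bond, and C5 is the carbon of the thioaldehyde group. C5-C6 drops to a single bond. C6-C1 rises to a double bond, and the stereocentre at C1 is gone. Across C6-C1 the product as drawn has the methyl group and the furan ring cis to each other, with the thioaldehyde group trans to the furan ring. Both reaction energies are differences between the reactant and the product, each at its lowest located minimum, product side less reactant side; in this class one molecule becomes another; the level is B3LYP-D3(BJ)/def2-SVP in the gas phase, for geometries and harmonic frequencies too; 298.15 K, every species an ideal gas at 1 atm. A correction of +0.3 kcal/mol leads from this step's reaction energy of -15.6 kcal/mol in electronic energy to -15.3 kcal/mol in free energy. The correction splits into +0.5 kcal/mol from zero-point energy and thermal enthalpy and -0.2 kcal/mol from the entropy term. Over 14,077 computed steps of every class in which one molecule becomes another (up to 26 non-hydrogen atoms), the corrections have their median at 0.0 kcal/mol; -1.7 kcal/mol to +2.8 kcal/mol holds four in five; where no class is known, nothing is added to the electronic reaction energy; keep a margin of 2.8 kcal/mol. Within the class, over 52 counted steps, the correction has its median at -0.9 kcal/mol; -1.5 kcal/mol to -0.2 kcal/mol holds four of five; this step lies over that range. On a further step of the class the estimate of the reaction energy in free energy is its electronic reaction energy less 0.9 kcal/mol, give or take 0.7 kcal/mol, that range's farthest reach from its median; neither margin says how accurate a reaction energy is at this level: each measures the spread of the correction. This step by the coarser rule: -15.6 kcal/mol unchanged, against -15.3 kcal/mol from the calculation, a gap of 0.3 kcal/mol, inside that rule's margin of 2.8 kcal/mol. With the class known, -15.6 kcal/mol less 0.9 kcal/mol comes to -16.5 kcal/mol, which leaves 1.2 kcal/mol to the computed -15.3 kcal/mol, outside the class's margin of 0.7 kcal/mol; on this step the rule by the count of molecules is the closer of the two. On the same geometries the more reliable ωB97M-V/def2-TZVP gives this step an electronic reaction energy of -7.1 kcal/mol.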